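How do this ketene and this alkyne join into one ring, and what does the path between them look like?

That is a good thing to work through slowly, so we begin at the reactant end, with the two molecules as drawn. The first partner is `O=[C:6]=[C:2](F)F`. Its central carbon, C6, is doubly bonded to an oxygen atom on one side and to C2 on the other, and C2 carries two fluorine atoms. The second partner is `CC(=O)[C:8]#[CH:7]`. Here C7 and C8 share a triple bond, C7 carries a hydrogen atom, and C8 carries the acetyl group. The whole change, with the same labels on both sides, is `O=[C:6]=[C:2](F)F.CC(=O)[C:8]#[CH:7]>>CC(=O)[C:8]1=[CH:7][C:6](=O)[C:2]1(F)F`. The step drawn here, read from left to right, is a [2+2] cycloaddition of a ketene with an alkyne to a cyclobutenone.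

Now read the drawing atom by atom. Two bonds form: C2-C8 and C6-C7. The atoms C2, C6, C7 and C8 then make up a ring of four carbon atoms. In that ring C2-C6 drops to a single bond, and C7-C8 is drawn as a double bond, where the alkyne had a triple one. The oxygen atom stays on C6, the fluorine atoms stay on C2, and the acetyl group stays on C8.

To follow this with numbers, we need two conventions. Throughout, energies are given in electronic energy at B3LYP-D3(BJ)/def2-SVP in the gas phase and a barrier is counted from the complex of the two partners, unless something else is named. Likewise, bond orders are Wiberg bond orders in the IAO basis.

Where along the way does the transition state lie? 15% of the stretch of the path in which the bonds change lies before the transition state.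

Take the atom pairs C6 with C7 and C2 with C8, and look at the distance across each pair. 15% of the way along the stretch of the path in which the bonds change, the electronic energy at B3LYP-D3(BJ)/def2-SVP in the gas phase lies 10.7 kcal/mol above the complex of the two partners; C2-C8 measures 2.79 Å (bond order 0.08), C6-C7 measures 2.03 Å (0.31).

How high is the transition state? The calculation finds a barrier that comes to 10.7 kcal/mol in electronic energy above the complex of the two partners at B3LYP-D3(BJ)/def2-SVP in the gas phase. Beside it stands a barrier that comes to 14.0 kcal/mol in electronic energy above the complex of the two partners at ωB97M-V/def2-TZVP//B3LYP-D3(BJ)/def2-SVP in the gas phase.

Which of the two new bonds has come further at the transition state? At the transition state, C2-C8 is less advanced than C6-C7.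

And how far have the two of them come by then, counted in bond order? The two forming bonds have made 19% of their change in bond order at the transition state, on average: by that measure (under 40% early, over 60% late) it is early; where it lies on the way, in per cent of the stretch, is another measure.

Do C2-C8 and C6-C7 change together along the path, or one after the other? Along the path C2-C8 lags behind C6-C7.

Where does each of them reach its midpoint? C6-C7 is half changed at 21% of the stretch of the path in which the bonds change, and C2-C8 is half changed at 67% of that stretch.

As for the overall shape, the path runs in two stages through a single transition state, with no minimum between them.

Let us return to the same two atom pairs, C2 with C8 and C6 with C7. 76% of the way along the stretch of the path in which the bonds change, the electronic energy at B3LYP-D3(BJ)/def2-SVP in the gas phase lies 14.7 kcal/mol below the complex of the two partners; C2-C8 measures 2.07 Å (bond order 0.59), C6-C7 measures 1.51 Å (0.94).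

At 76% of that stretch the path is not yet at its end: the energy there lies 52.4 kcal/mol above the minimum at the product end of the path.

The step as a whole carries a reaction energy of -67.1 kcal/mol in electronic energy between the minima at the two ends of the path at B3LYP-D3(BJ)/def2-SVP in the gas phase.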